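The structures as drawn, `COC(=O)C[CH2:4][c:5]1[n:6][o:7][c:2](=O)[o:1]1>>COC(=O)C[CH2:4][N:6]=[C:5]=[O:1].O=[C:2]=[O:7]`, show which groups sit at the reacting atoms. The reactant is built on a five-membered ring with a carbonyl group outside the ring and a side chain ending in a methyl ester group. Inside the ring, C2 carries the exocyclic carbonyl and lies between O7 and O1, while C5 lies between O1 and N6. C5 bears the methylene C4, and one further methylene joins C4 to the ester carbon. The step drawn here, read from left to right, is a loss of carbon dioxide from a dioxazolone to an isocyanate (the Lossen type). As drawn, C4-N6 forms while C4-C5, N6-O7 and C2-O1 break. The atoms C2 and O7 leave with the carbonyl oxygen as `O=C=O`, and `COC(=O)C[CH2:4][N:6]=[C:5]=[O:1]` keeps N6, C5 and O1.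

The forecaster reasoned that the weak N6-O7 bond would be the trigger of the step. It expected the barrier to be set mainly by the cost of breaking that bond. It expected a primary alkyl group to migrate less readily than an aryl group or a hydrogen. The forecaster judged the ester too remote to help. It expected the loss of carbon dioxide in the same motion to ease the barrier. For the overall energy, the forecaster argued that a ring with two weak single bonds would give way to two cumulated double-bond systems. It concluded that one molecule becoming two should make the reaction strongly favourable.

What follows is electronic energy at ωB97M-V/def2-TZVP on geometries from B3LYP-D3(BJ)/def2-SVP in the gas phase wherever nothing else is named, with each barrier counted from the reactant at its lowest located minimum. At the saddle point the calculation finds a barrier of 43.5 kcal/mol in electronic energy above the reactant at its lowest located minimum at ωB97M-V/def2-TZVP//B3LYP-D3(BJ)/def2-SVP in the gas phase. Concerning the height of this saddle point, the blind forecast of 34.0 kcal/mol for the barrier in electronic energy above the reactant at its lowest located minimum at ωB97M-V/def2-TZVP//B3LYP-D3(BJ)/def2-SVP in the gas phase was 9.5 kcal/mol too low.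

Vibrations enter next, and this saddle point then has a barrier of 40.4 kcal/mol in electronic energy with zero-point energy above the reactant at its lowest located minimum at ωB97M-V/def2-TZVP//B3LYP-D3(BJ)/def2-SVP in the gas phase. Enthalpy brings a barrier of 41.1 kcal/mol in enthalpy above the reactant at its lowest located minimum at ωB97M-V/def2-TZVP//B3LYP-D3(BJ)/def2-SVP in the gas phase. Going from electronic energy to free energy (harmonic, 1 atm) at B3LYP-D3(BJ)/def2-SVP in the gas phase lowers the barrier, counted from the reactant at its lowest located minimum, by 4.0 kcal/mol. The harmonic treatment yields a barrier of 39.5 kcal/mol in free energy (harmonic, 1 atm) above the reactant at its lowest located minimum at ωB97M-V/def2-TZVP//B3LYP-D3(BJ)/def2-SVP in the gas phase.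

The treatment of low modes after Grimme places each vibration's entropy between that of a harmonic oscillator and that of a free rotor, the softer the vibration, the closer to the rotor, and it leaves zero-point energy and enthalpy harmonic. This treatment yields a barrier of 39.7 kcal/mol in free energy (low modes after Grimme, 1 atm) above the reactant at its lowest located minimum at ωB97M-V/def2-TZVP//B3LYP-D3(BJ)/def2-SVP in the gas phase. Turning to the standard state, the harmonic treatment gives a barrier of 39.5 kcal/mol in free energy (harmonic, 1 M) above the reactant at its lowest located minimum at ωB97M-V/def2-TZVP//B3LYP-D3(BJ)/def2-SVP in the gas phase. The treatment after Grimme gives a barrier of 39.7 kcal/mol in free energy (low modes after Grimme, 1 M) above the reactant at its lowest located minimum at ωB97M-V/def2-TZVP//B3LYP-D3(BJ)/def2-SVP in the gas phase.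

The path ends with a reaction energy of -42.1 kcal/mol in electronic energy between the minima at the two ends of the path at ωB97M-V/def2-TZVP//B3LYP-D3(BJ)/def2-SVP in the gas phase. The geometry method shows a reaction energy of -47.4 kcal/mol in electronic energy between the minima at the two ends of the path at B3LYP-D3(BJ)/def2-SVP in the gas phase. The separated products give a reaction energy of -36.0 kcal/mol in electronic energy between the separate, relaxed molecules of the two sides at ωB97M-V/def2-TZVP//B3LYP-D3(BJ)/def2-SVP in the gas phase. The blind forecast of -56.0 kcal/mol for the reaction energy in electronic energy between the separate, relaxed molecules of the two sides at ωB97M-V/def2-TZVP//B3LYP-D3(BJ)/def2-SVP in the gas phase was 20.0 kcal/mol too low.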